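Start with what the forecaster could see: the two structures, the bonds that change and the question asked. It could see no number of the calculation. You get the same view now: `CCOC(=O)[C:1]1=[CH:9][C:3](=O)[C@@H:6]1[Si](C)(C)C>>CCOC(=O)/[C:1]([CH:9]=[C:3]=O)=[CH:6]/[Si](C)(C)C`. What does the drawing tell you? C1, C9, C3 and C6 make a four-membered ring. C1 carries the ethyl ester group, C3 is the ring carbonyl carbon, and C6 carries the trimethylsilyl group and one hydrogen. C1 and C9 share the ring double bond. On the right the ring is gone: C3-C6 breaks, C3-C9 rises to a double bond, C1-C6 rises to a double bond, and C9-C1 drops to a single bond. C3 keeps its oxygen, and no hydrogen moves.

The step drawn here, read from left to right, is an electrocyclic ring opening of a cyclobutenone to a vinylketene.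

What would you guess from the structures alone? The forecaster pictured one concerted motion through a single transition state. It reasoned, mistakenly, that the silyl group on C6 would turn outward as the ring opened; the drawn product has that group cis to C9, which means an inward turn. It argued that the carbon-silicon bond could donate into the growing pi system and ease the break at C3-C6. The ester on C1 should conjugate with the ring double bond and with the growing diene-like system, and that should add a further stabilization. The forecaster concluded that the barrier would lie under that of a bare cyclobutenone. It reasoned that opening the four-membered ring would drive the step and release a moderate amount of energy. It inferred that the transition state would stand in the middle of the path. It also guessed a length for C3-C6 at the transition state and a value for the barrier in free energy.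

Now the calculation, and its terms come straight away: bond orders are Wiberg bond orders in the IAO basis and charges are IAO charges, at B3LYP-D3(BJ)/def2-SVP. Is there a true saddle point to talk about? The optimised structure has a single imaginary frequency of 510i cm-1. Start with the bond that breaks. The path takes us from C3-C6 measuring 1.57 Å at the reactant end of the path to C3-C6 measuring 2.12 Å at the transition state. The forecast of 2.08 Å for C3-C6 was 0.04 Å too short, which counts as a hit.

What do the bond orders say at that same point? The breaking bond stands at a bond order of 0.43 for C3-C6. Put as progress, C3-C6 has covered 57% of the way to its product bond order. The three bonds of the carbon frame carry a bond order of 1.31 for C3-C9, a bond order of 1.31 for C1-C6 and a bond order of 1.39 for C9-C1. So where on the path does the transition state stand? The blind forecast that the transition state would be central holds: the saddle point is central. Along the path the bonds change in one stage.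

What about the charges at the two ends of the breaking bond? At one end you find 0.38 e on C3 at the reactant end of the path and 0.40 e on C3 at the transition state. At the other end you find -0.44 e on C6 at the reactant end of the path and -0.48 e on C6 at the transition state.

That leaves the energies. For these, barriers are counted from the reactant at its lowest located minimum; unless something else is named they are given in free energy (harmonic, 1 M), in the gas phase, at PBE0-D3(BJ)/def2-TZVP//B3LYP-D3(BJ)/def2-SVP. Between the two sides of the step stands a reaction energy in free energy (harmonic, 1 M) between the separate, relaxed molecules of the two sides at PBE0-D3(BJ)/def2-TZVP//B3LYP-D3(BJ)/def2-SVP in the gas phase that comes to -5.5 kcal/mol. And how high is the climb to the saddle point? The calculation gives a barrier in free energy (harmonic, 1 M) above the reactant at its lowest located minimum at PBE0-D3(BJ)/def2-TZVP//B3LYP-D3(BJ)/def2-SVP in the gas phase that comes to 21.8 kcal/mol. The blind forecast of 25.0 kcal/mol for the barrier in free energy (harmonic, 1 M) above the reactant at its lowest located minimum at PBE0-D3(BJ)/def2-TZVP//B3LYP-D3(BJ)/def2-SVP in the gas phase was 3.2 kcal/mol too high.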